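Student: When people quote the barrier of a step like this one, what exactly is that number?

Tutor: Start with the drawing. In `FC(F)(F)c1ccc([N:6]=[N+:5]=[N-:8])cc1` the chain N6, N5, N8 hangs by N6 on a benzene ring, and that ring carries a trifluoromethyl group opposite the nitrogen. In `c1cc([C:2]#[CH:9])ccn1` the triple bond joins C2, which bears a pyridine ring, to C9, which bears a hydrogen. Drawn as one step, the reaction is `FC(F)(F)c1ccc([N:6]=[N+:5]=[N-:8])cc1.c1cc([C:2]#[CH:9])ccn1>>FC(F)(F)c1ccc(-[n:6]2[n:5][n:8][c:2](-c3ccncc3)[cH:9]2)cc1`.

The step drawn here, read from left to right, is a 1,3-dipolar cycloaddition of an azide to an alkyne.

The new bonds are N6-C9 and N8-C2. The product carries a five-membered ring of three nitrogens and two carbons.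

Now think as someone who has only these structures. The forecaster reasoned that the trifluoromethyl group would draw electron density from the azide. It reasoned that the pyridine ring should leave the alkyne somewhat electron-poor too. The forecaster expected a fairly balanced orbital interaction between two such partners. It also expected a distortion penalty from bending the azide and deforming the alkyne. The forecaster concluded that the electron-poor pairing should nudge the barrier slightly up. On the energy of the whole step, the forecaster reasoned that two pi bonds would give way to two sigma bonds and that an aromatic ring would form. It expected a strongly negative reaction energy.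

Now we need a convention. Unless something else is named, an energy here is an electronic energy at ωB97M-V/def2-TZVP on geometries from B3LYP-D3(BJ)/def2-SVP in the gas phase, and a barrier is counted from the separated molecules. The step then has a barrier of 20.6 kcal/mol in electronic energy above the separated molecules at ωB97M-V/def2-TZVP//B3LYP-D3(BJ)/def2-SVP in the gas phase. The blind forecast of 24.0 kcal/mol for the barrier in electronic energy above the separated molecules at ωB97M-V/def2-TZVP//B3LYP-D3(BJ)/def2-SVP in the gas phase was 3.4 kcal/mol too high.

The other kinds of energy describe that same saddle point. Vibration comes in with a barrier of 21.0 kcal/mol in electronic energy with zero-point energy above the separated molecules at ωB97M-V/def2-TZVP//B3LYP-D3(BJ)/def2-SVP in the gas phase.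

The enthalpy of activation is the heat that must go in at constant pressure to take the separated molecules to the saddle point, with vibrational and thermal energy counted in. Here the step shows a barrier of 20.9 kcal/mol in enthalpy above the separated molecules at ωB97M-V/def2-TZVP//B3LYP-D3(BJ)/def2-SVP in the gas phase.

Turning to free energy, we meet a barrier of 32.3 kcal/mol in free energy (harmonic, 1 atm) above the separated molecules at ωB97M-V/def2-TZVP//B3LYP-D3(BJ)/def2-SVP in the gas phase. Going from electronic energy to free energy (harmonic, 1 atm) at B3LYP-D3(BJ)/def2-SVP in the gas phase raises the barrier, counted from the separated molecules, by 11.7 kcal/mol. The treatment of the low modes is the next choice, and it yields a barrier of 34.3 kcal/mol in free energy (low modes after Grimme, 1 atm) above the separated molecules at ωB97M-V/def2-TZVP//B3LYP-D3(BJ)/def2-SVP in the gas phase.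

The last choice is the standard state. The harmonic treatment there comes to a barrier of 30.4 kcal/mol in free energy (harmonic, 1 M) above the separated molecules at ωB97M-V/def2-TZVP//B3LYP-D3(BJ)/def2-SVP in the gas phase. The treatment after Grimme comes to a barrier of 32.4 kcal/mol in free energy (low modes after Grimme, 1 M) above the separated molecules at ωB97M-V/def2-TZVP//B3LYP-D3(BJ)/def2-SVP in the gas phase.

Where does the step lead? The path ends on a -68.8 kcal/mol reaction energy in electronic energy between the minima at the two ends of the path at ωB97M-V/def2-TZVP//B3LYP-D3(BJ)/def2-SVP in the gas phase. Its geometry method returns a -66.6 kcal/mol reaction energy in electronic energy between the minima at the two ends of the path at B3LYP-D3(BJ)/def2-SVP in the gas phase. The separate molecules show a -72.2 kcal/mol reaction energy in electronic energy between the separate, relaxed molecules of the two sides at ωB97M-V/def2-TZVP//B3LYP-D3(BJ)/def2-SVP in the gas phase. The blind forecast of -55.0 kcal/mol for the reaction energy in electronic energy between the separate, relaxed molecules of the two sides at ωB97M-V/def2-TZVP//B3LYP-D3(BJ)/def2-SVP in the gas phase was 17.2 kcal/mol too high.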